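Let us put the two reactions on the board and read the drawings. The amino member is `C[C:4](O)=[O:7].[H]/[N:5]=[C:9](/C)N>>C[C@@:4]1(O)[O:7][C@@:9](C)(N)[NH:5]1`, the hydrogen member is `C[C:4](O)=[O:7].[H]/[N:5]=[CH:9]/C>>C[C@:4]1(O)[O:7][C@@H:9](C)[NH:5]1`. In both, the acid `C[C:4](=[O:7])O` brings a carbonyl group, C4 and O7, with a methyl and a hydroxyl group on C4. The partner brings a carbon-nitrogen double bond, N5 and C9, with a hydrogen on N5 and a methyl on C9. Two bonds form: C4-N5 closes and O7-C9 closes, and the product holds a four-membered ring made of two carbons, one oxygen and one nitrogen. The one thing we vary is the remaining group on C9: an amino group in `[H]/N=C(/C)N`, a hydrogen in `[H]/N=C/C`. The varied group sits directly on an atom that takes on a new bond.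

What would one say from the drawings alone? The forecaster reasoned that positive character would build on C9. It reasoned, mistakenly, that in the hydrogen member this positive character would find nothing to support it; in fact N5 and the methyl on C9 give some support in both members. In the amino member the nitrogen lone pair was expected to feed into C9, and the same group was expected to make N5 a stronger nucleophile. Against that, the forecaster thought the amidine would give up some ground-state delocalisation when C9 turns tetrahedral. The forecaster judged that the electronic help should outweigh these costs, and it expected the amino member to have the lower barrier by a moderate margin.

Before any energy, our convention: energies are given in electronic energy at B3LYP-D3/TZVP in the gas phase, unless something else is named, and a barrier is counted from the separate reactants, each as the data set optimised it on its own. The energies are the RGD1 data set's own, at B3LYP-D3/TZVP; the set assigned each saddle point to its reaction with a trained classifier and reports no path followed from any of them at a DFT level; bond orders and charges are ours, at B3LYP-D3(BJ)/def2-SVP on the data set's geometries. On which member comes out below: the blind forecast that the amino member would have the lower barrier holds: the barrier in electronic energy at B3LYP-D3/TZVP in the gas phase (above the separate reactants, each as the data set optimised it on its own) for the amino member, 34.9 kcal/mol, is lower than that for the hydrogen member, 46.4 kcal/mol. As for the size of the gap, the blind forecast of 3.0 kcal/mol for the gap by which the amino member would lie below the other, both barriers taken in electronic energy at B3LYP-D3/TZVP in the gas phase (above the separate reactants, each as the data set optimised it on its own), came out 8.5 kcal/mol too small. Stated as one difference, the barrier in electronic energy at B3LYP-D3/TZVP in the gas phase (above the separate reactants, each as the data set optimised it on its own) of the amino member lies 11.5 kcal/mol below that of the hydrogen member.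

Now we set the two saddle points side by side; in each the reacting atoms form a ring of four atoms. A word on definitions: charges are IAO charges and bond orders are Wiberg bond orders in the IAO basis, at B3LYP-D3(BJ)/def2-SVP on the data set's geometries. The varied group stands on C9, and we ask about its new bond to oxygen. In the optimised structures O7-C9 at the transition state of the amino member, 2.16 Å, is longer than that bond at the transition state of the hydrogen member, 1.89 Å. Next the other new bond, on the far side of the ring: C4-N5 at the transition state of the amino member, 1.55 Å, is shorter than that bond at the transition state of the hydrogen member, 1.92 Å. Within the amino member itself, at the transition state of the amino member, O7-C9 is less advanced than C4-N5. On position overall, the transition state is central in both members.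

We go round the ring for the charges, beginning at the substituted carbon: the charge on C9 at the transition state of the hydrogen member, 0.23 e, is more negative than that at the transition state of the amino member, 0.42 e. For its nitrogen neighbour, the charge on N5 at the transition state of the amino member, -0.40 e, is more positive than that at the transition state of the hydrogen member, -0.57 e. At the carbonyl oxygen, the charge on O7 at the transition state of the amino member, -0.73 e, is more negative than that at the transition state of the hydrogen member, -0.59 e.

We also note the two product sides: the reaction energy in electronic energy at B3LYP-D3/TZVP in the gas phase (between the molecules of the two sides, each as the data set optimised it on its own) for the hydrogen member, 7.6 kcal/mol, is lower than that for the amino member, 14.6 kcal/mol.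

That leaves the carbonyl carbon. Which charge on C4 goes with the lower barrier in this pair? In this pair the lower barrier in electronic energy at B3LYP-D3/TZVP in the gas phase goes with the less positive charge on C4 at the transition state.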